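Look at the two reactions as drawn. The first is `COC[N:8]=[N+:6]=[N-:1].COC(=O)C[C:5]#[CH:9]>>COC[n:8]1[n:6][n:1][c:5](CC(=O)OC)[cH:9]1`, and the second is `COC[N:8]=[N+:6]=[N-:1].CC(=O)c1ccc([C:5]#[CH:9])cc1>>COC[n:8]1[n:6][n:1][c:5](-c2ccc(C(C)=O)cc2)[cH:9]1`. What sits on the reacting atoms? In both reactions N8 of the azide carries the methoxymethyl group, N1 is the terminal azide nitrogen, and C9 is the alkyne carbon bearing hydrogen. N8-C9 and N1-C5 form, and a ring of five atoms closes.

What has been changed? You will find one difference: the group on C5, an atom that gains a bond. In one member that group is (methoxycarbonyl)methyl, where a methylene stands between C5 and the ester group. In the other it is 4-acetylphenyl, whose ring is bonded directly to C5 and has the acetyl group para to that bond.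

From these structures, what would you expect? The forecaster reasoned that the ester would act through a weak inductive pull and leave the alkyne much like an alkyl one. The forecaster expected the aryl ring to conjugate with the triple bond and the ketone to lower the empty orbital of the alkyne. It reasoned that the ring should also spread out charge building at C5. The forecaster concluded that the 4-acetylphenyl member would have the lower barrier by a moderate margin.

Now the barriers. Here the level is ωB97M-V/def2-TZVP//B3LYP-D3(BJ)/def2-SVP in the gas phase, energies are told in electronic energy and a barrier is measured from the separated molecules, save where something else is named. The blind forecast that the 4-acetylphenyl member would have the lower barrier does not hold: the barrier in electronic energy above the separated molecules at ωB97M-V/def2-TZVP//B3LYP-D3(BJ)/def2-SVP in the gas phase for the 4-acetylphenyl member, 19.9 kcal/mol, is higher than that for the (methoxycarbonyl)methyl member, 18.0 kcal/mol. The blind forecast of 2.5 kcal/mol for the gap by which the 4-acetylphenyl member would lie below the other, both barriers taken in electronic energy above the separated molecules at ωB97M-V/def2-TZVP//B3LYP-D3(BJ)/def2-SVP in the gas phase, came out 4.4 kcal/mol too large. Side by side, the barrier in electronic energy above the separated molecules at ωB97M-V/def2-TZVP//B3LYP-D3(BJ)/def2-SVP in the gas phase of the 4-acetylphenyl member lies 1.9 kcal/mol above that of the (methoxycarbonyl)methyl member.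

Next, look at each transition state. The charges are IAO charges and the bond orders are of Wiberg's kind, in the IAO basis, at B3LYP-D3(BJ)/def2-SVP. The bond to ask about is N1-C5, at the atom carrying the changed group. Its partner is N8-C9. How far has each come? At the transition state of the (methoxycarbonyl)methyl member, N8-C9 and N1-C5 are about equally far along, and N8-C9 and N1-C5 are about equally far along at the transition state of the 4-acetylphenyl member. Where on the path do you stand? The transition state is early in both members. What about the charges on the reacting atoms and the evenness of the bond changes? The two members are about the same in the mean share of their change in bond order that the two forming bonds have made, the charge on N8, the charge on N1, the charge on C9, the charge on C5 and the synchronicity, all at the transition state.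

Where does each step end? The reaction energy in electronic energy between the separate, relaxed molecules of the two sides at ωB97M-V/def2-TZVP//B3LYP-D3(BJ)/def2-SVP in the gas phase for the 4-acetylphenyl member, -75.6 kcal/mol, is higher than that for the (methoxycarbonyl)methyl member, -77.3 kcal/mol. Finally, for you to weigh, a second pair of barriers: the barrier in electronic energy above the separated molecules at B3LYP-D3(BJ)/def2-SVP in the gas phase for the 4-acetylphenyl member, 14.3 kcal/mol, is higher than that for the (methoxycarbonyl)methyl member, 11.8 kcal/mol.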